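Which bonds change in `C[N+:9](=[CH2:5])[CH-:10]/[CH:7]=[C:4](/CC#N)[CH3:8]>>C[N:9]([CH3:5])/[CH:10]=[CH:7]\[C:4](CC#N)=[CH2:8]`, and how high is the barrier of this step?

H8-C5 has to form and H8-C8 has to break. As drawn, from left to right, this step is a [1,6] shift of hydrogen from a methyl group, cis to the dipole on the far carbon of the vinyl group, to the methylene end of a vinyl azomethine ylide, giving an N-methyl-1-aminodiene. Start with the reactant. N9 carries a methyl group, stands double-bonded to C5 and single-bonded to C10, and bears the formal plus charge. C5 is a methylene carbon with two hydrogens. C10 bears the formal minus charge and one hydrogen, and it is joined to C7. C7 bears one hydrogen and stands double-bonded to C4. C4 carries the cyanomethyl group and C8, a methyl carbon whose three hydrogens include H8. In the same step, C8-C4 rises to a double bond, C7-C10 rises to a double bond, C4-C7 drops to a single bond, and N9-C5 drops to a single bond. In the product the formal charges are gone, C5 is a methyl carbon, making N9 a nitrogen with two methyl groups, and C8 is a terminal methylene carbon. N9 and C4 stand cis across the new C7-C10 double bond.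

Harmonic frequencies, geometries and energies all come from B3LYP-D3(BJ)/def2-SVP, gas phase; both barriers are heights above the reactant at its lowest located minimum; throughout this class one molecule passes through the saddle point. A barrier with zero-point energy is the electronic barrier plus the change in the energy that vibrations retain at absolute zero. This step shows 6.8 kcal/mol as electronic barrier and 5.2 kcal/mol with zero-point energy, hence a correction of -1.6 kcal/mol. 127 of this class's steps give a median correction of -1.6 kcal/mol; their middle four fifths span -2.1 kcal/mol to -1.2 kcal/mol; the step told here lies inside that range. With only the electronic barrier of a further step in hand: take off 1.6 kcal/mol, keep 0.5 kcal/mol as margin; at least four of five counted steps lay inside. Applied here the rule yields 5.2 kcal/mol, the calculation 5.2 kcal/mol; that leaves 0.0 kcal/mol, which is inside the margin.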